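Which groups sit on or next to the reacting atoms? The step as drawn is `O=c1o[cH:9][c:1](-c2ccccc2)[cH:3][cH:8]1.C[C:6]#[CH:7]>>C[C:6]1=[CH:7][C@H:8]2C(=O)O[C@@H:9]1[C:1](c1ccccc1)=[CH:3]2`.

As drawn, from left to right, this step is a Diels-Alder reaction of a 2-pyrone with an alkyne.

What stands on the left? The pyrone is a six-membered ring of five carbons and one oxygen, with a carbonyl group on the carbon beside that oxygen. Its reacting ends are C8 and C9. C9 carries the ring oxygen and stands next to C1, which bears the phenyl group. C8 stands next to the carbonyl carbon. In the alkyne, C6 bears the methyl group and C7 a hydrogen.

Which new bonds appear on the right? Two bonds form, C8-C7 and C9-C6. The hydrogen-bearing end of the alkyne is joined to the pyrone carbon beside the carbonyl carbon, and the methyl-bearing end to the pyrone carbon beside the ring oxygen.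

What becomes of the bonds already there? C7-C6, a triple bond on the left, drops to a double bond. Drawn with alternating double bonds, the pyrone has them at C8-C3 and C1-C9; both drop to single bonds, and C3-C1 rises to a double bond.

What stands on the right? The product is one molecule, and every atom of both starting molecules is in it. Three bridges of two atoms each link C8 and C9: C7 and C6, C3 and C1, and the carbonyl carbon with the ring oxygen. C8 and C9 are drawn as stereocentres.

Both reaction energies are differences between the separate, relaxed molecules of the two sides, product side less reactant side; throughout this class two molecules become one; geometries, harmonic frequencies and energies are all computed at B3LYP-D3(BJ)/def2-SVP in the gas phase. The correction of this step is +4.6 kcal/mol: its reaction energy is -38.3 kcal/mol in electronic energy and -33.7 kcal/mol with zero-point energy. Zero-point energy is what vibrations hold even at absolute zero; one molecule made from two has more vibrations than the two had together. Whatever the class, over 22,029 computed steps in which two molecules become one, the largest with 28 non-hydrogen atoms, the median correction is +4.5 kcal/mol, four in five from +3.4 kcal/mol to +5.6 kcal/mol; where no class is known, add 4.5 kcal/mol to the electronic reaction energy and keep a margin of 1.1 kcal/mol. That margin comes from the classes counted, most of them cycloadditions, and holds less often outside them. In this one class 389 steps are counted: median correction +4.1 kcal/mol, four fifths of them between +3.7 kcal/mol and +4.6 kcal/mol; this step's own correction lies at the upper end of that range. With the class known, add 4.1 kcal/mol to a further step's electronic reaction energy to get the one with zero-point energy, with a margin of 0.5 kcal/mol, as far as that range reaches from the median; what the margin covers is the correction's spread, not the error of a reaction energy. For this step the count of molecules alone leads to -33.8 kcal/mol, the calculation to -33.7 kcal/mol: a gap of 0.1 kcal/mol, inside the count's margin of 1.1 kcal/mol. With the class's median instead, -38.3 kcal/mol plus 4.1 kcal/mol makes -34.2 kcal/mol, 0.5 kcal/mol away from the computed -33.7 kcal/mol, inside the class's margin of 0.5 kcal/mol; of the two the rule by the count of molecules lands nearer.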